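How high is the barrier of this step, and which number do I quote for it?

Start with the drawing, `COC[S@:4](=O)[O:7][CH2:6][C:3](Cl)=[CH2:1]>>COC[S:4](=O)([CH2:1][C:3](Cl)=[CH2:6])=[O:7]`. On the left, S4 carries the methoxymethyl group, a doubly bonded oxygen and O7. O7 is bonded to the methylene carbon C6, C6 is bonded to C3, C3 bears the chlorine, and C3 is doubly bonded to the methylene end C1. Now compare the two sides atom by atom. The new bond C1-S4 forms and C6-O7 breaks. C3-C6 rises to a double bond, C1-C3 drops to a single bond, and O7-S4 rises to a double bond. The chlorine stays on C3, and the methoxymethyl group stays on S4.

The step drawn here, read from left to right, is a [2,3] rearrangement of an allyl sulfinate to an allyl sulfone. At the transition state the reacting atoms form a ring of five atoms.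

Your question now splits into three. How high does that saddle point stand? How does its height change from one kind of energy to the next? And from which minimum is it counted?

Unless something else is named, barriers are counted from the reactant at its lowest located minimum and given in electronic energy, in the gas phase, at ωB97M-V/def2-TZVP//B3LYP-D3(BJ)/def2-SVP. On that footing, the step faces a 35.5 kcal/mol barrier in electronic energy above the reactant at its lowest located minimum at ωB97M-V/def2-TZVP//B3LYP-D3(BJ)/def2-SVP in the gas phase.

Now go through the kinds of energy one at a time. Zero-point energy is the vibrational energy that a molecule keeps even at absolute zero. With that term included, the step faces a 34.1 kcal/mol barrier in electronic energy with zero-point energy above the reactant at its lowest located minimum at ωB97M-V/def2-TZVP//B3LYP-D3(BJ)/def2-SVP in the gas phase. Enthalpy comes next, with a 33.8 kcal/mol barrier in enthalpy above the reactant at its lowest located minimum at ωB97M-V/def2-TZVP//B3LYP-D3(BJ)/def2-SVP in the gas phase. Free energy then gives a 34.4 kcal/mol barrier in free energy (harmonic, 1 atm) above the reactant at its lowest located minimum at ωB97M-V/def2-TZVP//B3LYP-D3(BJ)/def2-SVP in the gas phase. A different treatment of the low modes gives a 34.3 kcal/mol barrier in free energy (low modes after Grimme, 1 atm) above the reactant at its lowest located minimum at ωB97M-V/def2-TZVP//B3LYP-D3(BJ)/def2-SVP in the gas phase. The standard state is the final setting to vary. Its change gives a 34.4 kcal/mol barrier in free energy (harmonic, 1 M) above the reactant at its lowest located minimum at ωB97M-V/def2-TZVP//B3LYP-D3(BJ)/def2-SVP in the gas phase. With the other treatment of the low modes, the same change gives a 34.3 kcal/mol barrier in free energy (low modes after Grimme, 1 M) above the reactant at its lowest located minimum at ωB97M-V/def2-TZVP//B3LYP-D3(BJ)/def2-SVP in the gas phase.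

Now the starting point. The path has a minimum of its own at its reactant end, and that minimum offers a second zero. Counted from there, the step faces a 36.1 kcal/mol barrier in electronic energy above the minimum at the reactant end of the path at ωB97M-V/def2-TZVP//B3LYP-D3(BJ)/def2-SVP in the gas phase.

Where does the step lead? The calculation gives a reaction energy that comes to 3.6 kcal/mol in electronic energy between the minima at the two ends of the path at B3LYP-D3(BJ)/def2-SVP in the gas phase. The step also has a reaction energy that comes to -10.4 kcal/mol in electronic energy between the minima at the two ends of the path at ωB97M-V/def2-TZVP//B3LYP-D3(BJ)/def2-SVP in the gas phase.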